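`c1csc([C:2]#[N+:9][O-:1])c1.CC[C:8](C)=[S:4]`

Five atoms make up the ring in which the bonds change: O1, N9, C2, S4 and C8. The reaction as drawn is `c1csc([C:2]#[N+:9][O-:1])c1.CC[C:8](C)=[S:4]>>CC[C@:8]1(C)[O:1][N:9]=[C:2](c2cccs2)[S:4]1`. The step drawn here, read from left to right, is a 1,3-dipolar cycloaddition of a nitrile oxide to a thiocarbonyl group.

The left partner, `[O-:1][N+:9]#[C:2]c1cccs1`, is a run of three atoms, C2, N9 and O1, with a formal plus on N9, a formal minus on O1 and a thiophene ring on C2. The right partner, `CC[C:8](C)=[S:4]`, brings S4 doubly bonded to C8, and C8 carries a methyl group and an ethyl group. Neither C2 nor C8 has a hydrogen on it. Two bonds form, and they close the ring at its two open gaps: C2-S4 on one side, O1-C8 on the other. As drawn, S4-C8 drops to a single bond and C2-N9 drops to a double bond. The product, `CC[C@:8]1(C)[O:1][N:9]=[C:2](c2cccs2)[S:4]1`, has a five-membered ring in which C8 holds O1 and S4 along with its methyl and ethyl groups, while C2 holds S4, N9 and the thiophene ring. The formal charges on N9 and O1 are gone in this structure, and no atom of either partner is lost. Those are the drawn facts; the rest has to come from the path.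

Unless something else is named, barriers are counted from the complex of the two partners and given in electronic energy, in the gas phase, at B3LYP-D3(BJ)/def2-SVP. Alongside that, by bond order is meant the Wiberg bond order in the IAO basis.

Take the pairs C2-S4 and O1-C8, the two gaps of the ring. At 1% of the stretch of the path in which the bonds change, the electronic energy at B3LYP-D3(BJ)/def2-SVP in the gas phase is 5.0 kcal/mol above the complex of the two partners, with C2-S4 at 2.84 Å (bond order 0.05), O1-C8 at 2.64 Å (0.05).

Where does the transition state lie? The transition state lies at 35% of the stretch of the path in which the bonds change.

How high does it stand? The climb comes out as a 9.2 kcal/mol barrier at B3LYP-D3(BJ)/def2-SVP in the gas phase, in electronic energy, above the complex of the two partners. The calculation also gives a 10.0 kcal/mol barrier at ωB97M-V/def2-TZVP//B3LYP-D3(BJ)/def2-SVP in the gas phase, in electronic energy, above the complex of the two partners.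

How far have the two new bonds come there? The two forming bonds have made 24% of their change in bond order at the transition state, on average: by that measure (under 40% early, over 60% late) it is early; where it lies on the way, in per cent of the stretch, is another measure. The path runs in one stage.

Look once more at C2-S4 and O1-C8, the two gaps of the ring. At 75% of the stretch of the path in which the bonds change, the electronic energy at B3LYP-D3(BJ)/def2-SVP in the gas phase is 7.7 kcal/mol below the complex of the two partners, with C2-S4 at 2.06 Å (bond order 0.80), O1-C8 at 1.80 Å (0.66). The point at 75% of that stretch is not the path's end: its energy stands 24.7 kcal/mol above the minimum at the product end of the path. The step has a reaction energy of -32.4 kcal/mol at B3LYP-D3(BJ)/def2-SVP in the gas phase, in electronic energy, between the minima at the two ends of the path. This step's reaction energy is better taken from ωB97M-V/def2-TZVP, which on the same geometries gives -43.0 kcal/mol.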